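Take a look at the reaction as drawn: `N1C(N[C@H](C(=C1C)C(=O)OCC)c1[c:2]([Cl:5])nc(CCCC)n1CC(=O)N1CCOCC1)=O.C[NH:7]C>>N1C(=O)NC(=C([C@@H]1c1n(CC(=O)N2CCOCC2)c(CCCC)n[c:2]1[NH+:7](C)C)C(OCC)=O)C.[Cl-:5]`. What sits around the reacting atoms? The substrate carries a five-membered ring with two nitrogens. C2 is a member of that ring: it bears Cl5, and its ring neighbours are a nitrogen with no substituent and the carbon that carries the ring holding the urea unit and the ester group. Now turn to the dimethylamine, where N7 bears two methyl groups and one hydrogen. Compare the two sides of the arrow: C2-N7 forms and C2-Cl5 breaks. In the product N7 keeps its hydrogen and carries a positive charge, and Cl5 stands as chloride.

The drawing shows an attack by a neutral amine at a chlorine-bearing heteroaryl carbon.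

So how high is the barrier of this step? And how many correct numbers can you quote for one saddle point? For this step, barriers start from the separate molecules, in gas-phase electronic energy, save where noted. Both geometries and energies come from the neural network potential OrbMol v2.

Here the calculation finds a barrier that comes to 30.2 kcal/mol above the isolated molecules, in electronic energy. What happens when you leave the bare electronic energy? The menu of energies here runs to free energy with a special handling of soft vibrations. In the treatment of low modes after Grimme, each vibration's entropy lies between that of a harmonic oscillator and that of a free rotor, the softer vibrations lying closer to the rotor, while zero-point energy and enthalpy stay harmonic. The barrier counted from the separate molecules rises by 13.6 kcal/mol when free energy (Grimme's treatment of low modes, 298 K, 1 atm) replaces electronic energy. The computed step then shows a barrier that comes to 43.8 kcal/mol above the separate molecules, in free energy. A single starting conformer stands behind the barrier.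

Now ask the other question: from where do you count? Two partners offer you two zeros. Counting from the complex of both partners instead of the separated molecules puts 11.9 kcal/mol on the electronic barrier. On that count this step shows a barrier that comes to 42.1 kcal/mol above the complex of both partners, in electronic energy. Free energy gives a barrier that comes to 42.0 kcal/mol above the partners' complex, in free energy.

And where does the step lead? It has a reaction energy of -12.4 kcal/mol between the two end minima, where the products lie together as an ion pair (counted from the reactants' complex, not from the separate molecules), in electronic energy. The potential approximates ωB97M-V/def2-TZVPD. A fit to DFT on related steps lowered the energy of the saddle point by three tenths of a kcal/mol.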